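Bonds to make and break, straight off the labels: `COC(=O)[C@H:2]1[CH2:5][C@@H:1]2[CH:10]=[CH:6][C@H:3]1[CH:9]=[CH:4]2>>COC(=O)[CH:2]=[CH2:5].[cH:1]1[cH:10][cH:6][cH:3][cH:9][cH:4]1`. The step drawn here, read from left to right, is a retro-Diels-Alder loss of an alkene from a bicyclooctadiene to an arene.

C1-C5 and C3-C2 are the two bonds that break, and no pair of atoms unbonded in the reactant ends up bonded. In the reactant, C1 and C3 are the bridgeheads, each with one hydrogen, and three two-carbon bridges join them: one through C5 and C2, one through C10 and C6, one through C4 and C9. The bridge through C5 and C2 is saturated, with C5 a methylene and C2 bearing one hydrogen and the methyl ester group. C10-C6 and C9-C4 are the drawn double bonds. With C1-C5 and C3-C2 broken, C2-C5 rises to a double bond, giving methyl acrylate, with the ester on C2 and C5 as the methylene end. The other six carbons, C1, C10, C6, C3, C9 and C4, make up the ring of benzene. There C1-C10, C1-C4, C6-C3 and C3-C9 gain double-bond character, and C10-C6 and C9-C4 are aromatic ring bonds.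

Every barrier is taken from the reactant at its lowest located minimum; the structures are the gas-phase ones throughout, and a solvent model is laid on them in single-point calculations; barriers are told in electronic energy, at B3LYP-D3(BJ)/def2-SVP. This step's barrier is 22.6 kcal/mol in the gas phase and 22.1 kcal/mol in a conductor-like polarizable continuum model of toluene, and the shift is -0.5 kcal/mol. In the class as counted, 158 steps, the median of the shifts is -0.4 kcal/mol, and -0.6 kcal/mol to -0.1 kcal/mol is the span of eight in ten; this step belongs to those counted and lies within that span. Where a further step of this class comes in, take 0.4 kcal/mol off its barrier in the gas phase to estimate the one in the conductor-like model of toluene; the margin that goes with the estimate is 0.3 kcal/mol (so far does the span reach from its median); the margin tells how well the one medium's barrier can stand in for the other's, nothing on the continuum model's accuracy; with 0.3 kcal/mol of margin on 0.4 kcal/mol, eight cases of ten share the sign of the shift, while its size runs from -0.6 kcal/mol to -0.1 kcal/mol. Carried out on this step, the rule gives 22.6 kcal/mol less 0.4 kcal/mol, that is 22.2 kcal/mol; the barrier computed in the conductor-like model of toluene is 22.1 kcal/mol, so that 0.1 kcal/mol lies between the two, inside the margin; had nothing been taken off, 0.5 kcal/mol would lie between the two. B3LYP-D3(BJ)/def2-SVP puts this step's gas-phase barrier too low: on the same geometries ωB97M-V/def2-TZVP gives 30.0 kcal/mol.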